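In `CC(C)(C)[C:5](=[CH2:3])[CH2:4][O:1][C:6](C(F)(F)F)=[NH:2]>>CC(C)(C)[C:5]([CH2:3][NH:2][C:6](C(F)(F)F)=[O:1])=[CH2:4]`, N2-C3 forms. O1-C4 breaks. As drawn, from left to right, this step is a [3,3]-sigmatropic rearrangement of an allylic imidate to an amide (the Overman type). In the reactant, O1 links the methylene carbon C4 to the imidate carbon C6, which is double-bonded to N2, and N2 carries one hydrogen. C4 is joined to C5, and C5 holds a double bond to the terminal methylene carbon C3. A tert-butyl group stands on C5 and a trifluoromethyl group on C6. The six reacting atoms run along the chain as C3, C5, C4, O1, C6, N2, so the new bond joins the two ends of that chain. At the saddle point they form a ring of six atoms, in the chair shape. Toward the product, N2-C6 drops to a single bond and C6-O1 rises to a double bond: O1 is the carbonyl oxygen of the amide. C5-C3 drops to a single bond and C4-C5 rises to a double bond: C4 is the terminal methylene carbon of the product. Barriers are heights above the reactant at its lowest located minimum; one level serves throughout, B3LYP-D3(BJ)/def2-SVP, and the energies are electronic; the structures are the gas-phase ones throughout, and a solvent model is laid on them in single-point calculations. This step has a barrier of 31.5 kcal/mol in the gas phase and one of 29.3 kcal/mol in a conductor-like polarizable continuum model of acetonitrile: a change of -2.2 kcal/mol. With 395 steps of this class counted, this change of medium moves the barrier by -1.9 kcal/mol in the median; -3.3 kcal/mol to -0.4 kcal/mol covers eight of ten steps; this step is one of the counted; it lies within that span. Where a further step of this class comes in, take 1.9 kcal/mol off its barrier in the gas phase to estimate the one in the conductor-like model of acetonitrile, the margin being 1.5 kcal/mol, the farthest that the span runs from its median; the margin takes up the spread of the shift: how near a continuum model comes to a real solvent is another matter; the margin of this class is larger than half of its median shift (1.5 kcal/mol against 1.9 kcal/mol): in eight of ten counted steps the barrier shifts the same way, by -3.3 kcal/mol at one end and -0.4 kcal/mol at the other. Carried out on this step, the rule gives 31.5 kcal/mol less 1.9 kcal/mol, that is 29.6 kcal/mol, and the calculation in the conductor-like model of acetonitrile has 29.3 kcal/mol; the gap, 0.3 kcal/mol, lies inside the margin; without the 1.9 kcal/mol of the rule the gap is 2.2 kcal/mol.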